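Question: for the step `COc1c(C(=O)/[CH:4]=[CH:2]/c2oc(C)cc2)c(c(CN2CCN(CC2)C)c2occc12)O.[CH:7]1=[CH:8]C[CH:3]=[CH:9]1>>Cc1oc(cc1)[C@H:2]1[C@@H:4]([C@@H:3]2[CH:9]=[CH:7][C@H:8]1C2)C(c1c(OC)c2ccoc2c(CN2CCN(CC2)C)c1O)=O`, which bonds change, what does the transition state look like, and what is the barrier?

In the substrate, C4 carries a ketone carbonyl and C2 carries a furan ring with a methyl group on it. The carbonyl joins C4 to the benzene ring of a benzofuran. That ring has a methoxy group and a hydroxy group on the two carbons next to the carbonyl, and beyond the hydroxy group a methylene link to a methylpiperazine ring. In the cyclopentadiene, C8 and C3 are the two carbons joined to the ring methylene, and C7 and C9 lie between them. Each of these four carbons bears one hydrogen and no substituent.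

In kind, the step is a Diels-Alder reaction.

As drawn, C2-C8 and C4-C3 form. C4-C2 becomes a single bond, C8-C7 and C9-C3 each drop to a single bond, and C7-C9 rises to a double bond. In the product, C8 and C3 remain joined through the ring methylene, so that methylene is a bridge between them, and C9 and C7 carry the one double bond left in that part of the molecule. C4 keeps the carbonyl and C2 keeps the furan ring. The energies and coordinates are those of a neural network potential, OrbMol v2. The potential approximates ωB97M-V/def2-TZVPD. Geometries and energies both include a correction from a small network trained on similar steps at the potential's target DFT level.

The new bond C2-C8 stands on the carbon with the furan ring, and C4-C3 on the carbon with the carbonyl. Do these two bonds have one length at the saddle point? In the calculation, C2-C8 at the saddle point, 2.07 Å, is shorter than C4-C3, 2.35 Å. The product side shows C2-C8 of length 1.57 Å at the product end and C4-C3 measuring 1.58 Å at the product end of the path.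

What do the bonds look like electronically at the saddle point? In what comes next, the charges and the Wiberg bond orders were computed with GFN2-xTB. The two new bonds show a C2-C8 bond order of 0.38 in the transition structure and a C4-C3 bond order of 0.23. The double bond of the substrate has a C4-C2 bond order of 1.38. Within the cyclopentadiene ring, the computed structure shows a C8-C7 bond order of 1.42, a C7-C9 bond order of 1.39 and a C9-C3 bond order of 1.50.

Which partner gives electrons to the other? The substrate has taken up electron density at the transition state, and the cyclopentadiene has given up electron density at the saddle point.

There remains the energy. For the height of the step, the measure is gas-phase electronic energy, from the complex of the two partners. How high is the climb? The calculation shows an 18.0 kcal/mol barrier. And where does the step come out? The computed step has an energy change of -18.1 kcal/mol between the two end minima. Only one starting arrangement and conformer of the partners was followed.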